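Two small molecules meet here, `CC(C)[C:3]#[N+:2][O-:8]` and `CCO[C:9]#[CH:5]`. In the nitrile oxide, C3 carries an isopropyl group and is triply bonded to N2, and N2 carries the terminal oxygen O8, with a positive formal charge on N2 and a negative one on O8. In the alkyne, C9 carries the ethoxy group through its oxygen, and C5, at the other end of the triple bond, carries a hydrogen and nothing else. Each molecule thus offers two reacting ends: C3 and O8 on one side, C9 and C5 on the other.

Which atom can bond to which? The ends can pair in two ways, and both ways close a five-membered ring of C3, N2, O8 and the two alkyne carbons. In one, C3-C9 forms and O8-C5 forms: `CC(C)[C:3]#[N+:2][O-:8].CCO[C:9]#[CH:5]>>CCO[c:9]1[c:3](C(C)C)[n:2][o:8][cH:5]1`. This is the substituted carbon at carbon path, named for the ethoxy-bearing carbon landing on C3, and its product `CCO[c:9]1[cH:5][o:8][n:2][c:3]1C(C)C` has the isopropyl and ethoxy groups on neighbouring ring carbons. In the other, C3-C5 forms and O8-C9 forms: `CC(C)[C:3]#[N+:2][O-:8].CCO[C:9]#[CH:5]>>CCO[c:9]1[o:8][n:2][c:3](C(C)C)[cH:5]1`. This is the substituted carbon at oxygen path, and its product `CCO[c:9]1[cH:5][c:3](C(C)C)[n:2][o:8]1` has the ethoxy-bearing carbon bonded to the ring oxygen, with the hydrogen-bearing C5 between it and C3.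

Which pairing would one expect from the structures alone? The forecaster reasoned that the ethoxy group would push electron density onto the remote carbon C5 and that C9 would stay the electrophilic site. The forecaster thought that C3 would be the electrophilic end of the dipole and that O8 would be the nucleophilic end. The forecaster argued that the matched pairing would therefore put C3 onto C5 and O8 onto C9. The forecaster judged that the opposite pairing would be an electronic mismatch with a raised saddle. The forecaster reasoned that the isopropyl group would pay for closing onto the ethoxy-bearing C9 and would meet no such penalty at the bare C5. The forecaster expected that the substituted carbon at oxygen path would have the lower barrier, and that the gap to the other path would be clear.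

Here the level is ωB97M-V/def2-TZVP//B3LYP-D3(BJ)/def2-SVP in the gas phase, energies are told in electronic energy and a barrier is measured from the separated molecules, save where something else is named. On the order of the two barriers, the blind forecast that the substituted carbon at oxygen path would have the lower barrier holds: the barrier in electronic energy above the separated molecules at ωB97M-V/def2-TZVP//B3LYP-D3(BJ)/def2-SVP in the gas phase on the substituted carbon at oxygen path, 12.8 kcal/mol, is lower than that on the substituted carbon at carbon path, 14.8 kcal/mol. As for the size of the separation, the blind forecast of 4.0 kcal/mol for the gap by which the substituted carbon at oxygen path would lie below the other, both barriers taken in electronic energy above the separated molecules at ωB97M-V/def2-TZVP//B3LYP-D3(BJ)/def2-SVP in the gas phase, came out 2.0 kcal/mol too large, which counts as a hit.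

What do the two transition states look like? At each one the reacting atoms form a ring of five atoms. Bond orders are Wiberg bond orders in the IAO basis, at B3LYP-D3(BJ)/def2-SVP. The optimised structure has C3-C9 at 2.18 Å and O8-C5 at 2.40 Å at the transition state of the substituted carbon at carbon path. How far have those two bonds come by then? C3-C9 stands at 22% of its change in bond order, and O8-C5 stands at 17% of its change in bond order.

The rival saddle point has C3-C5 at 2.15 Å and O8-C9 at 2.73 Å at the transition state of the substituted carbon at oxygen path. Here C3-C5 stands at 23% of its change in bond order, and O8-C9 stands at 11% of its change in bond order.

Where on each path does the saddle point lie? The transition state is early in both paths.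

What is the verdict between the two paths? The substituted carbon at oxygen path is favoured over the substituted carbon at carbon path, of the paths computed. Set side by side, the barrier in electronic energy above the separated molecules at ωB97M-V/def2-TZVP//B3LYP-D3(BJ)/def2-SVP in the gas phase of the substituted carbon at carbon path lies 2.0 kcal/mol above that of the substituted carbon at oxygen path.

Do the two branches of the fork also differ at their far end, in the relaxed products? The reaction energy in electronic energy between the separate, relaxed molecules of the two sides at ωB97M-V/def2-TZVP//B3LYP-D3(BJ)/def2-SVP in the gas phase on the substituted carbon at oxygen path, -94.0 kcal/mol, is lower than that on the substituted carbon at carbon path, -87.3 kcal/mol.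

What do the barriers come to at the level of the geometries themselves? The barrier in electronic energy above the separated molecules at B3LYP-D3(BJ)/def2-SVP in the gas phase on the substituted carbon at oxygen path, 7.0 kcal/mol, is lower than that on the substituted carbon at carbon path, 10.0 kcal/mol.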